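What may be said from the structures alone? They are these: `n1c2cc(C)c[c:1]([Cl:5])c2oc1N1CCN(CC1)C.C[S-:4]>>C[S:4][c:1]1c2oc(N3CCN(C)CC3)nc2cc(c1)C.[Cl-:5]`. The forecaster thought of charge on seeing them: it reasoned that the ring had no nitro or cyano group to hold a negative charge.

As drawn, the step is an attack of an anionic nucleophile on a halogen-bearing aromatic carbon. As drawn, C1 bears Cl5 in the substrate and S4 bears the negative charge in the methanethiolate. C1-S4 forms and C1-Cl5 breaks.

What would such a ring have to offer the incoming anion? The forecaster reasoned that the fused oxazole ring would draw off some density. It argued that the amino group on the oxazole carbon would cancel part of that pull. The methyl group should add a slight donation. The forecaster concluded that the charge-bearing positions would be poorly stabilised.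

And what must be paid for? In the gas phase the thiolate should be bound and stabilised before any attack, and the forecaster reasoned that the barrier must pay for disrupting that contact. The barrier would also have to pay for loading charge onto a weakly accepting ring. A better-stabilised chloride should help somewhat. The forecaster reasoned from these costs to a single estimate of the barrier.

What shape should the transition state have? The forecaster pictured it as tight, with both bonds partial and of like length. The forecaster expected C1-Cl5 to be clearly stretched and C1-S4 to be a little the shorter of the two.

Each of these claims needs a number, and each number needs a footing. A neural network potential named OrbMol v2 supplied both geometries and energies. For the energies, the scale is gas-phase electronic energy, from the complex of the two partners.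

How high is the step, then? The calculation finds a barrier of 21.9 kcal/mol. The blind forecast of 26.0 kcal/mol for the barrier ended up 4.1 kcal/mol too high. And the balance of the whole step? It comes to a reaction energy of -36.3 kcal/mol between the path's two minima, the products lying together as one complex. The start is one located arrangement of the partners, in one conformer, which need not be the lowest.

The geometry is the next thing to test. For what follows on bonds, bond orders (Wiberg) and charges are from GFN2-xTB. How far have the two bonds changed? The optimised structure carries a C1-S4 bond order of 0.44 at the saddle beside a C1-Cl5 bond order of 0.85.

Bond orders leave the distances open, so those must be asked for separately. Take the bond to chlorine: the optimised structures show a C1-Cl5 separation of 1.74 Å at the path's start and C1-Cl5 at 1.83 Å in the transition state. The forecast of 2.18 Å for C1-Cl5 proved 0.35 Å too long. For the bond to sulfur, the computation yields C1-S4 of length 1.76 Å at the path's end and C1-S4 at 2.26 Å at the saddle point. The forecast of 2.12 Å for C1-S4 lay 0.14 Å too short. The potential imitates ωB97M-V with def2-TZVPD. To match DFT on like steps, the energy of the saddle point was lowered by three tenths of a kcal/mol.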